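Which bonds have to be made and broken, and between which labelled atoms, in `[CH:6]#[N+:7][O-:8].CO/[CH:2]=[CH:4]/[N+](=O)[O-]>>CO[C@@H:2]1[CH:6]=[N:7][O:8][C@H:4]1[N+](=O)[O-]`? The step drawn here, read from left to right, is a 1,3-dipolar cycloaddition of a nitrile oxide to an alkene.

You have two molecules on the left, so take them one at a time. What is the nitrile oxide as drawn? It is a chain of three heavy atoms: C6 carries one hydrogen and a triple bond to N7, and N7 is joined to O8. N7 bears a formal positive charge and O8 a formal negative one. And the alkene? Its double bond is C2-C4. C2 carries one hydrogen and a methoxy group, attached through the methoxy oxygen; C4 carries one hydrogen and a nitro group, attached through the nitro nitrogen. The two groups are drawn trans across the double bond.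

Now look at the changes. Two bonds form: C6-C2 joins the carbon end of the nitrile oxide to the methoxy-bearing carbon, and O8-C4 joins its oxygen end to the nitro-bearing carbon. C2-C4 drops to a single bond. C6-N7 is triple on the left and double on the right. Does any bond break outright? None does.

What is new in the product? It has a ring of five atoms: C2, C6, N7, O8 and C4. C4 now carries the ring oxygen O8 beside its nitro group, C2 carries C6 beside its methoxy group, and both are stereocentres. The formal charges on N7 and O8 are gone.

Geometries from B3LYP-D3(BJ)/def2-SVP; on them electronic energies in the gas phase, barriers from the separated molecules. Between B3LYP/def2-SVP and B3LYP-D3(BJ)/def2-SVP this step's barrier moves by -5.7 kcal/mol: from 20.8 kcal/mol to 15.1 kcal/mol. Over 1,453 steps of the class, computed alike, that change has a median of -7.7 kcal/mol; its middle eight tenths run from -9.1 kcal/mol to -6.3 kcal/mol: this step lies over the upper end of that span. The barrier at B3LYP/def2-SVP with the class's median added came within 1.4 kcal/mol of the barrier at B3LYP-D3(BJ)/def2-SVP in eight of ten or more of these steps: allow for as much on a next step of the class. On this step itself 20.8 kcal/mol with the median added gives 13.1 kcal/mol, 2.0 kcal/mol from the 15.1 kcal/mol at B3LYP-D3(BJ)/def2-SVP: outside that allowance.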